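`COC(OC)[C:8]1=[CH:3][CH2:4][C:9](=O)[O:7][CH2:2]1`

Let us start with what you can read off the drawing. Two methoxy groups sit on one carbon, and that carbon hangs on C8. C8 carries a double bond to C3, and C3 is bonded to the methylene carbon C4. Next to C4 stands the carbonyl carbon C9, which holds the exocyclic oxygen and the ring oxygen O7. O7 is bonded to the methylene carbon C2, and C2 is bonded back to C8. What, then, is the reactant? A six-membered ring with an ester group built into it and one carbon-carbon double bond. Here is the step as drawn: `COC(OC)[C:8]1=[CH:3][CH2:4][C:9](=O)[O:7][CH2:2]1>>COC(OC)[C:8]([CH:3]=[CH2:4])=[CH2:2].O=[C:9]=[O:7]`.

As drawn, from left to right, this step is a retro-hetero-Diels-Alder loss of carbon dioxide from a 3,6-dihydro-2-pyranone to a diene.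

Now read the two sides against each other. Which bonds have to go? C4-C9 breaks and C2-O7 breaks, so two ring bonds are lost. What happens to the rest of the ring? C4-C3 rises to a double bond, C8-C2 rises to a double bond, and O7-C9 rises to a double bond. C3-C8 drops to a single bond. The diene keeps the dimethoxymethyl group on C8, and C9 leaves with both of its oxygen atoms as carbon dioxide.

What would you say with only these structures in hand? The forecaster reasoned that the step would be the reverse of carbon dioxide adding to a diene. It expected a single transition state with no intermediate between the two ends. Would the two breaking bonds go alike? The forecaster thought that they would differ. C2-O7 should be the polar bond of the pair, and stretching it should build charge on the oxygen atoms and across C2, C8 and C3. The forecaster reasoned that C4-C9 would be nonpolar, and that its cleavage should pay only once the carbon dioxide fragment had begun to form. It concluded that the carbon-oxygen bond should run ahead. At the crest both bonds should be clearly stretched with neither gone, which would put the transition state about midway. The forecaster reasoned from the trade itself: a stable ring should give way to a simple diene and carbon dioxide, and nothing in that exchange should pay for the climb.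

Now to the calculation. First the energies: energies are given in electronic energy at B3LYP-D3(BJ)/def2-SVP in the gas phase, unless something else is named, and a barrier is counted from the minimum at the reactant end of the path. And for the bonds, by bond order is meant the Wiberg bond order in the IAO basis, by charge the IAO charge.

How many stages does the path have? The blind forecast that the path would run in one stage holds: the path has a single stage.

Where does the crest lie? The transition state lies at 51% of the stretch of the path in which the bonds change. What do the two breaking bonds look like around there? At 50% of the stretch of the path in which the bonds change the electronic energy at B3LYP-D3(BJ)/def2-SVP in the gas phase is 38.5 kcal/mol above the minimum at the reactant end of the path, with C4-C9 at 1.76 Å (bond order 0.63), C2-O7 at 2.17 Å (0.31). The blind forecast that the transition state would be central holds: judged by how far the bond changes have come, the transition state is central.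

How high is that crest? The climb comes out as a barrier of 38.5 kcal/mol in electronic energy above the minimum at the reactant end of the path at B3LYP-D3(BJ)/def2-SVP in the gas phase. Beside it stands a barrier of 44.4 kcal/mol in electronic energy above the minimum at the reactant end of the path at ωB97M-V/def2-TZVP//B3LYP-D3(BJ)/def2-SVP in the gas phase. On the height, the blind forecast of 44.0 kcal/mol for the barrier in electronic energy above the minimum at the reactant end of the path at B3LYP-D3(BJ)/def2-SVP in the gas phase came out 5.5 kcal/mol too high.

Do the two bonds change together or one after the other? C2-O7 is further along than C4-C9 at the transition state. Now give each breaking bond its own mark on the path. C2-O7 reaches half of its change at 40% of the stretch of the path in which the bonds change, and C4-C9 reaches half of its change at 60% of that stretch. Turning to the sequence, the blind forecast that C2-O7 would change before C4-C9 along the path holds: along the path C2-O7 changes before C4-C9.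

Walk on over the crest, with your eye on the same two bonds. What is left of them at the close of the stretch? At 100% of the stretch of the path in which the bonds change the electronic energy at B3LYP-D3(BJ)/def2-SVP in the gas phase is 15.5 kcal/mol above the minimum at the reactant end of the path, with C4-C9 at 2.38 Å (bond order 0.08), C2-O7 at 2.50 Å (0.02). Note that at 100% of that stretch the path is not yet at its end: the energy there lies 15.4 kcal/mol above the minimum at the product end of the path. The calculation gives a 0.1 kcal/mol reaction energy in electronic energy between the minima at the two ends of the path at B3LYP-D3(BJ)/def2-SVP in the gas phase.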